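`C[C:6](=[CH2:8])[N-:5][N+:4]#[C:1]c1cccc(F)c1>>C[C:6]1=[N:5][N:4]=[C:1](c2cccc(F)c2)[CH2:8]1`

`C[Si](C)(C)C[C:1]#[N+:4][N-:5][C:6](C)=[CH2:8]>>C[Si](C)(C)C[C:1]1=[N:4][N:5]=[C:6](C)[CH2:8]1`

One class holds both reactions shown: taken from left to right as drawn, either one is a 1,5-electrocyclisation of an N-vinyl nitrile imine.

Shared by the 3-fluorophenyl member and the (trimethylsilyl)methyl member: the reacting chain C1, N4, N5, C6, C8, with a methyl group on C6 and C8 as a terminal methylene. Left-hand side of each, an open chain: C1 triple-bonded to N4, N4 with a formal plus charge, N5 with a formal minus charge, N5 single-bonded to C6, C6 double-bonded to C8. Right-hand side of each: a neutral five-membered ring with two adjacent nitrogens. Going round it: C1, N4, N5, C6, C8, and back to C1.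

New on the right: C1-C8 forms and closes the ring. No bond breaks outright as drawn. C1-N4 drops to a double bond, C6-C8 drops to a single bond, and N5-C6 rises to a double bond. Both formal charges are gone.

The changed group sits on C1, an atom whose bonds change, on both sides. In the 3-fluorophenyl member, a ring carbon of the aryl group is bonded to C1, with the fluorine meta to that bond. In the (trimethylsilyl)methyl member, a methylene carbon is bonded to C1, and the silicon sits on that methylene carbon.

The four reaction energies are computed at B3LYP-D3(BJ)/def2-SVP for the gas phase; either member's reaction energy is a difference between the reactant and the product, each at its lowest located minimum: right-hand side less left-hand side; the structures of reactants and products were optimised once, at B3LYP-D3(BJ)/def2-SVP, and their harmonic frequencies come from that level too; lower means more negative or less positive, and a lower member is named only where the two differ by more than 1.0 kcal/mol; zero-point correction means adding, for each molecule, the energy that its harmonic vibrations keep at absolute zero.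

In electronic energy the reaction energy of the 3-fluorophenyl member is -40.7 kcal/mol and that of the (trimethylsilyl)methyl member -38.3 kcal/mol; the difference comes to 2.4 kcal/mol, and the lower value belongs to the 3-fluorophenyl member.

The 3-fluorophenyl member has a reaction energy of -39.2 kcal/mol in the zero-point-corrected energy, the (trimethylsilyl)methyl member one of -36.8 kcal/mol; the two differ by 2.4 kcal/mol, with the 3-fluorophenyl member the lower.

The difference, the (trimethylsilyl)methyl member's reaction energy less the 3-fluorophenyl member's, is what a formal exchange would cost or give: the (trimethylsilyl)methyl member's reaction forwards together with the 3-fluorophenyl member's backwards.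

As the kind of energy changes, the 3-fluorophenyl member's reaction energy shifts by +1.5 kcal/mol, the (trimethylsilyl)methyl member's by +1.5 kcal/mol; the difference is +2.4 kcal/mol both times: unchanged to the tenth.

For 86 counted pairs from 59 reactions of the class, the median shift of a reaction energy is 1.6 kcal/mol in size, the median change of a difference 0.1 kcal/mol; eight in ten differences change by 0.2 kcal/mol or less; for the 54 pairs that can be ranked in electronic energy, the ranking in the zero-point-corrected energy is the same in 52, reversed in none and too close to call in 2; the pairs counted for the class include this pair.

Given a further pair from this class, take the difference as it stands in electronic energy and use that value in the zero-point-corrected energy: eight pairs out of ten stay within 0.2 kcal/mol; the ranking is kept in 52 of 54 ranked pairs; single reaction energies are shifted at least twice as much, 1.6 kcal/mol against 0.1 kcal/mol in the median; whether the harmonic treatment is right in itself, these counts do not say.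

In this pair the difference is the same to the tenth at both settings, within the rule's 0.2 kcal/mol; in electronic energy as in the zero-point-corrected energy, the lower reaction energy belongs to the 3-fluorophenyl member.

How often such an estimate holds was counted on some computed cases of the class; for further cases it may hold less often.

The electronic reaction energies are better taken from ωB97M-V/def2-TZVP, which on the same geometries gives -52.2 kcal/mol for the 3-fluorophenyl member and -48.6 kcal/mol for the (trimethylsilyl)methyl member.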